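`c1nc(ccc1)C(=O)N[C:5](C(N1[C@@H](CCC1)C(OC)=O)=O)=[CH2:6].C1CC[CH:9]CC1`

C6-C9 and C6-C5 are the bonds to watch in `c1nc(ccc1)C(=O)N[C:5](C(N1[C@@H](CCC1)C(OC)=O)=O)=[CH2:6].C1CC[CH:9]CC1>>C1CCC[CH:9](C1)[CH2:6][C:5](C(N1CCC[C@H]1C(=O)OC)=O)NC(=O)c1ncccc1`. C6-C9 forms, between the methylene carbon C6 of the substrate and the radical carbon C9 of the cyclohexyl radical. C6-C5 turns into a single bond. No bond is drawn as breaking.

The drawing shows an attack of a carbon radical at the unsubstituted end of an alkene that bears a carbonyl group.

What sits on the reacting atoms? C6 carries two hydrogens, and C9 carries one hydrogen and two ring carbons. C5 carries a nitrogen bearing a pyridine carbonyl group, and also a carbonyl group bonded to the ring nitrogen of a proline methyl ester. In the product, the radical carbon is C5.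

How much does the double bond stretch at the transition state? Across the three structures, the computation yields C6-C5 at 1.33 Å at the reactant end, C6-C5 measuring 1.36 Å at the saddle and C6-C5 measuring 1.50 Å at the end of the path.

And how far apart are the two carbons of the new bond at the transition state? The computed structure has a C6-C9 distance of 2.35 Å at the saddle point, beside C6-C9 at 1.54 Å at the product end.

How high is the barrier to this addition? A neural network potential named OrbMol v2 supplied the geometries and energies. Gas-phase free energy (298 K and 1 atm, low modes after Grimme) is meant, counted from the complex of the two partners. The addition of C9 to C6 has a barrier of 11.8 kcal/mol. The start is one located arrangement of the partners, in one conformer, which need not be the lowest.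

Where does the step finish in energy? The computed step has a reaction energy of -23.6 kcal/mol between the minima at either end. The potential imitates ωB97M-V in def2-TZVPD.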